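In `[CH:6]#[N+:7][S-:9].C[CH:5]=[CH2:3]>>C[C@@H:5]1[S:9][N:7]=[CH:6][CH2:3]1`, one hydrogen sits on C6, a methyl group and one hydrogen sit on C5, and C3 is the methylene end of the alkene. As drawn, from left to right, this step is a 1,3-dipolar cycloaddition of a nitrile sulfide to an alkene. The nitrile sulfide `[CH:6]#[N+:7][S-:9]` is a chain of three heavy atoms, C6, N7 and S9, with a formal positive charge on N7, a formal negative charge on S9 and a triple bond drawn between C6 and N7. The alkene `C[CH:5]=[CH2:3]` has its double bond between C3 and C5. Two bonds form: C6-C3 joins the methylene end to the carbon terminus of the chain, and S9-C5 joins the sulfur to the methyl-bearing carbon. C6-N7 drops to a double bond, and C3-C5 drops to a single bond. The product `C[C@@H:5]1[S:9][N:7]=[CH:6][CH2:3]1` is a five-membered ring of C5, S9, N7, C6 and C3, drawn with no formal charges, and C5 is its one stereocentre. The zero of every barrier is the separated molecules; the level is B3LYP-D3(BJ)/def2-SVP throughout, and the kind of energy is electronic; the geometries are those optimised in the gas phase, and a solvent model enters by single-point energies on them. This step has a barrier of 4.4 kcal/mol in the gas phase and one of 6.6 kcal/mol in a conductor-like polarizable continuum model of acetonitrile: a change of +2.2 kcal/mol. Taking the 570 counted steps of the class together, the shifts centre on a median of +2.6 kcal/mol, with eight of ten inside +1.7 kcal/mol to +4.4 kcal/mol; this step, itself counted, lies within that span. With a further step of the class in view, add 2.6 kcal/mol to its barrier in the gas phase to estimate the one in the conductor-like model of acetonitrile, in most cases within 1.8 kcal/mol, the farthest that the span runs from its median; what the margin covers is the shift's spread among the counted steps, not a model's error; the margin of this class is larger than half of its median shift (1.8 kcal/mol against 2.6 kcal/mol): in eight of ten counted steps the barrier shifts the same way, by +1.7 kcal/mol at one end and +4.4 kcal/mol at the other. On the present step 4.4 kcal/mol plus 2.6 kcal/mol comes out at 7.0 kcal/mol, and the calculation in the conductor-like model of acetonitrile has 6.6 kcal/mol, and that leaves 0.4 kcal/mol, inside the margin; had nothing been added, 2.2 kcal/mol would lie between the two.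

How often such an estimate holds was counted on some computed cases of the class; for further cases it may hold less often.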